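`CO[B:5](OC)[CH2:1]/[CH:8]=[CH:4]/Cl.c1coc([CH:9]=[O:2])n1`

Notes on this step, for later. Boron B5 carries two methoxy groups and sits on the methylene carbon C1. C1 is joined to C8, C8 is double-bonded to C4, and C4 bears the chlorine. In the other partner the aldehyde carbon C9 hangs on the oxazole ring, at the ring carbon between oxygen and nitrogen, and O2 is the carbonyl oxygen. The whole thing as drawn: `CO[B:5](OC)[CH2:1]/[CH:8]=[CH:4]/Cl.c1coc([CH:9]=[O:2])n1>>CO[B:5](OC)[O:2][C@H:9](c1ncco1)[C@@H:4](Cl)[CH:8]=[CH2:1]`.

As drawn, from left to right, this step is an allylboration of an aldehyde.

One convention to keep in mind: bond orders are Wiberg bond orders in the IAO basis and charges are IAO charges.

Reading the two sides against each other: C4-C9 forms, B5-O2 forms and C1-B5 breaks. C8-C1 rises to a double bond, C4-C8 drops to a single bond and O2-C9 drops to a single bond. On the right, boron has three oxygens around it, the two methoxy oxygens and O2. C4 keeps its chlorine and now links C9 to C8, and C8 and C1 make up a terminal vinyl group. The reacting atoms C1, C8, C4, C9, O2 and B5 form a ring of six atoms at the transition state, a chair.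

Now what one would expect from the structures alone. The forecaster reasoned that these changes all belong to one cyclic reorganisation, and it expected a single stage with no intermediate. The forecaster argued that coordination to boron should make the carbonyl carbon C9 a stronger electrophile. It expected C4-C9 to form while C1-B5 would stay largely intact, and it judged that C1-B5 would lengthen mainly once the new carbon-carbon bond was on its way. C4-C9 should therefore change earlier than C1-B5. The chlorine on C4 should draw electron density from the attacking end and slow the attack. The two methoxy groups on B5 should make boron a weaker Lewis acid and raise the barrier. The oxazole ring should make the aldehyde a good acceptor, but the forecaster thought that it would also make rehybridising C9 harder. The forecaster concluded that these effects would fix the height of the barrier. The forecaster judged that the transition state would lie near the middle of the path.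

On to the path, and energies need a footing. Barriers are counted from the complex of the two partners; unless something else is named they are given in electronic energy, in the gas phase, at B3LYP-D3(BJ)/def2-SVP. Three distances are worth watching all the way: the gap C4-C9, the gap B5-O2 and the bond C1-B5. The ring atoms near the start of the stretch are the place to begin. 2% into the stretch of the path in which the bonds change, the electronic energy at B3LYP-D3(BJ)/def2-SVP in the gas phase stands at 3.6 kcal/mol above the complex of the two partners; C4-C9 is 2.91 Å long (bond order 0.03), B5-O2 is 2.22 Å long (0.15), C1-B5 is 1.61 Å long (0.90).

How do the bonds pace each other along the path? For the new bond at boron, B5-O2 reaches half of its change at 44% of the stretch of the path in which the bonds change. The bond that breaks comes next: C1-B5 reaches half of its change at 65% of that stretch. The new carbon-carbon bond has its own mark: C4-C9 reaches half of its change at 65% of that stretch. Put as a sequence for the two bonds at boron, along the path C1-B5 lags behind B5-O2. The blind forecast that C4-C9 would change before C1-B5 along the path does not hold: along the path C1-B5 and C4-C9 change together. The forecast that the path would run in one stage holds: the path has a single stage.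

Where does the transition state lie? The transition state comes at 58% of the stretch of the path in which the bonds change. The blind forecast that the transition state would be central holds: judged by how far the bond changes have come, the transition state is central.

How high is that top? For this step the calculation gives a barrier in electronic energy above the complex of the two partners at B3LYP-D3(BJ)/def2-SVP in the gas phase that comes to 10.1 kcal/mol. Right beside it stands a barrier in electronic energy above the complex of the two partners at ωB97M-V/def2-TZVP//B3LYP-D3(BJ)/def2-SVP in the gas phase that comes to 14.3 kcal/mol. On the height of the climb, the blind forecast of 15.0 kcal/mol for the barrier in electronic energy above the complex of the two partners at B3LYP-D3(BJ)/def2-SVP in the gas phase came out 4.9 kcal/mol too high.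

Next to look at: the same three distances at the top of the climb. 58% into the stretch of the path in which the bonds change, the electronic energy at B3LYP-D3(BJ)/def2-SVP in the gas phase stands at 10.1 kcal/mol above the complex of the two partners; C4-C9 is 2.24 Å long (bond order 0.32), B5-O2 is 1.53 Å long (0.71), C1-B5 is 1.79 Å long (0.60).

At 58% of that stretch the path is not yet at its end: the energy there lies 43.6 kcal/mol above the minimum at the product end of the path. The step has a reaction energy of -33.5 kcal/mol in electronic energy between the minima at the two ends of the path at B3LYP-D3(BJ)/def2-SVP in the gas phase.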